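Start with what hangs on the reacting carbon: in `N#CC[C:2](CC#N)=[O+:3][O-:9]>>N#CC[C:2]1(CC#N)[O:3][O:9]1`, C2 carries two identical arms, each a methylene group ending in a cyano group. The step drawn here, read from left to right, is a closure of a carbonyl oxide to a dioxirane. On the left, the reactant is an open chain of three atoms, C2, O3 and O9, with C2 double-bonded to O3. O3 carries the formal positive charge and O9, at the end of the chain, the formal negative charge. On the right, the product is a three-membered ring of one carbon and two oxygens, with no formal charge on any atom. The new bond is C2-O9, between the carbon and the end oxygen of the chain. C2-O3 drops to a single bond. C2 ends up with four single bonds, two to the oxygens O3 and O9 and two to the methylene carbons. All energies are electronic energies in the gas phase; one set of geometries, optimised at B3LYP-D3(BJ)/def2-SVP, serves both levels; each reaction energy is taken between the reactant and the product, each at its lowest located minimum. This step's reaction energy reads -22.7 kcal/mol at B3LYP-D3(BJ)/def2-SVP and -21.9 kcal/mol at B3LYP-D3(BJ)/def2-TZVP, a shift of +0.8 kcal/mol. For this class (32 counted steps), the shift has its median at +2.0 kcal/mol; +1.1 kcal/mol to +2.6 kcal/mol holds eight of ten; among those counted, this step lies under that span. Given a further step of the class, add 2.0 kcal/mol to the value at B3LYP-D3(BJ)/def2-SVP, and the result estimates that step's reaction energy at B3LYP-D3(BJ)/def2-TZVP, with a margin of 0.9 kcal/mol, that span's farthest reach from its median; such a margin covers the move from one level to the other and says nothing of the error left at the second. Applied to this step, the rule turns -22.7 kcal/mol into -20.7 kcal/mol (plus 2.0 kcal/mol); the calculation at B3LYP-D3(BJ)/def2-TZVP has -21.9 kcal/mol, a gap of 1.2 kcal/mol, outside the margin; if the 2.0 kcal/mol is left out, the gap comes to 0.8 kcal/mol, which is less: this step fares better without the rule.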